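Look at the furan, drawn with its reacting atoms labelled: `CO[c:4]1o[cH:5][cH:1][cH:6]1`. C4 carries a methoxy group, while C5, on the far side of the ring oxygen, carries a hydrogen. Its partner is the aldehyde `C1COC([CH:7]=[O:8])O1`, where C7 is double-bonded to O8 and joined to a five-membered ring holding two oxygens. The reaction as drawn is `CO[c:4]1o[cH:5][cH:1][cH:6]1.C1COC([CH:7]=[O:8])O1>>CO[C@:4]12O[C@H:5]([CH:1]=[CH:6]1)[O:8][C@H:7]2C1OCCO1`. Two bonds form, C4-C7 and C5-O8, while C7-O8 drops to a single bond and C6-C1 rises to a double bond.

What do we change? You swap the methoxy group for an ethyl group, giving `CC[c:4]1[cH:6][cH:1][cH:5]o1`, and everything else stays as drawn. The varied group sits directly on C4, an atom that takes on a new bond.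

What would you expect from these structures alone? The forecaster reasoned that the methoxy oxygen would feed its lone pairs into the furan ring, and that the ethyl group would do little. It thought that the methoxy oxygen would also support C4 as that carbon takes on its new bond. The forecaster concluded that the methoxy member would have the lower barrier, and that a definite gap would separate the two.

What follows is electronic energy at ωB97M-V/def2-TZVP on geometries from B3LYP-D3(BJ)/def2-SVP in the gas phase, with each barrier counted from the separated molecules, wherever nothing else is named. Each member's transition state is the exo one; the endo paths are not compared here. The blind forecast that the methoxy member would have the lower barrier does not hold: the barrier in electronic energy above the separated molecules at ωB97M-V/def2-TZVP//B3LYP-D3(BJ)/def2-SVP in the gas phase for the ethyl member, 20.1 kcal/mol, is lower than that for the methoxy member, 21.6 kcal/mol. On the size of the gap, the blind forecast of 2.5 kcal/mol for the gap by which the methoxy member would lie below the other, both barriers taken in electronic energy above the separated molecules at ωB97M-V/def2-TZVP//B3LYP-D3(BJ)/def2-SVP in the gas phase, came out 4.0 kcal/mol too large. For the two barriers themselves, the barrier in electronic energy above the separated molecules at ωB97M-V/def2-TZVP//B3LYP-D3(BJ)/def2-SVP in the gas phase of the methoxy member lies 1.5 kcal/mol above that of the ethyl member.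

Now you can open up each transition state. By bond order is meant the Wiberg bond order in the IAO basis, by charge the IAO charge, at B3LYP-D3(BJ)/def2-SVP. Which bond do you ask about? Start with C4-C7, the bond at the atom that bears the group, and set it beside C5-O8. C4-C7 is further along than C5-O8 at the transition state of the methoxy member. C4-C7 is further along than C5-O8 at the transition state of the ethyl member.

What sits on C4 itself? The charge on C4 at the transition state of the methoxy member, 0.35 e, is more positive than that at the transition state of the ethyl member, 0.18 e. Cross to its bonding partner: the methoxy member shows C7 with a charge of 0.07 e at the transition state of the methoxy member, and the ethyl member shows C7 with a charge of 0.09 e at the transition state of the ethyl member.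

And the rest of the reacting atoms and bonds? The two members are about the same in the mean share of their change in bond order that the two forming bonds have made, the charge on C5, the charge on O8 and the synchronicity, all at the transition state. Where does each saddle point sit along its path? The transition state is central in both members.

Where does the step end? The reaction energy in electronic energy between the separate, relaxed molecules of the two sides at ωB97M-V/def2-TZVP//B3LYP-D3(BJ)/def2-SVP in the gas phase for the methoxy member, -4.8 kcal/mol, is lower than that for the ethyl member, -3.2 kcal/mol.

Finally, take one more look at the barriers, this time on the method that supplied the geometries. The barrier in electronic energy above the separated molecules at B3LYP-D3(BJ)/def2-SVP in the gas phase for the ethyl member, 17.6 kcal/mol, and that for the methoxy member, 17.9 kcal/mol, are about the same.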